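Question: how does the barrier of the cycloaddition of `[CH2:5]=[CH:9]/[CH:6]=[CH:1]/Cl` to `CO/[CH:2]=[CH:7]/C=O` come out when the same optimised structures are evaluated at six levels of theory?

At the saddle point the reacting atoms C1, C6, C9, C5, C7 and C2 form a ring of six atoms, in the endo arrangement with the diene s-cis. The labelled reaction is `Cl/[CH:1]=[CH:6]/[CH:9]=[CH2:5].CO/[CH:2]=[CH:7]/C=O>>CO[C@H:2]1[C@H:1](Cl)[CH:6]=[CH:9][CH2:5][C@@H:7]1C=O`. Read from the drawn structures, two new bonds appear: C5-C7 forms between the methylene end of the diene and the carbon that bears the aldehyde group, and C1-C2 forms between the carbon that bears chlorine and the carbon that bears the methoxy group. Within the diene, C5-C9 drops to a single bond, C6-C1 drops to a single bond, and C9-C6 rises to a double bond. In the other reactant, C7-C2 drops to a single bond. The product `CO[C@H]1[C@H](Cl)C=CC[C@@H]1C=O` is a cyclohexene that carries the chlorine, methoxy and aldehyde groups on neighbouring ring carbons.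

The saddle point and the minima on both sides were optimised at one level only, and every other level is a single point on those structures. As convention for what comes next, the level is B3LYP-D3(BJ)/def2-SVP in the gas phase and the energies are given in electronic energy, unless something else is named; a barrier is counted from the separated molecules.

What does leaving the geometry's own level do to the barrier? Take the levels one functional after another. With the other small basis set, in electronic energy in the gas phase, the change from B3LYP-D3(BJ)/def2-SVP to B3LYP-D3(BJ)/6-31G(d)//B3LYP-D3(BJ)/def2-SVP moves the barrier, counted from the separated molecules, by 0.8 kcal/mol, which counts as about the same. For the next level, in electronic energy in the gas phase, the change from B3LYP-D3(BJ)/def2-SVP to PBE0-D3(BJ)/def2-SVP//B3LYP-D3(BJ)/def2-SVP lowers the barrier, counted from the separated molecules, by 1.5 kcal/mol. With the triple-zeta basis, in electronic energy in the gas phase, the change from B3LYP-D3(BJ)/def2-SVP to PBE0-D3(BJ)/def2-TZVP//B3LYP-D3(BJ)/def2-SVP raises the barrier, counted from the separated molecules, by 3.2 kcal/mol. Two levels remain, each with its own functional. For one of them, in electronic energy in the gas phase, the change from B3LYP-D3(BJ)/def2-SVP to M06-2X/6-311+G(d,p)//B3LYP-D3(BJ)/def2-SVP raises the barrier, counted from the separated molecules, by 4.1 kcal/mol. For the other, in electronic energy in the gas phase, the change from B3LYP-D3(BJ)/def2-SVP to ωB97X-D/6-311+G(d,p)//B3LYP-D3(BJ)/def2-SVP raises the barrier, counted from the separated molecules, by 7.7 kcal/mol.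

How high, then, is the barrier itself at each level? The optimisation itself yields a barrier of 16.2 kcal/mol in electronic energy above the separated molecules at B3LYP-D3(BJ)/def2-SVP in the gas phase. The single point with the other small basis set has a barrier of 17.0 kcal/mol in electronic energy above the separated molecules at B3LYP-D3(BJ)/6-31G(d)//B3LYP-D3(BJ)/def2-SVP in the gas phase. Next stands a barrier of 14.8 kcal/mol in electronic energy above the separated molecules at PBE0-D3(BJ)/def2-SVP//B3LYP-D3(BJ)/def2-SVP in the gas phase. The triple-zeta single point comes out as a barrier of 19.5 kcal/mol in electronic energy above the separated molecules at PBE0-D3(BJ)/def2-TZVP//B3LYP-D3(BJ)/def2-SVP in the gas phase. Then comes a barrier of 20.3 kcal/mol in electronic energy above the separated molecules at M06-2X/6-311+G(d,p)//B3LYP-D3(BJ)/def2-SVP in the gas phase. The sixth value is a barrier of 23.9 kcal/mol in electronic energy above the separated molecules at ωB97X-D/6-311+G(d,p)//B3LYP-D3(BJ)/def2-SVP in the gas phase.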